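In `C[C@H:6]1[C:9](=O)[CH:2]=[C:5]1c1ccccn1>>C/[CH:6]=[C:5](\c1ccccn1)[CH:2]=[C:9]=O`, a methyl group sits on C6 and a pyridine ring sits on C5, joined through the ring carbon next to its nitrogen. C6 also bears one hydrogen and is a stereocentre. C2, the neighbour of C5, bears one hydrogen, and C9 is the ketone carbon with its oxygen. The reactant is a four-membered carbon ring made up of C6, C9, C2 and C5, with a double bond between C2 and C5. The single bond C9-C6, between the ketone carbon and the carbon with the methyl group, breaks, and the ring opens to a chain. C2-C5 drops to a single bond. C5-C6 rises to a double bond, with the methyl group and a hydrogen at C6 and the pyridine ring at C5; in the drawn product the methyl group and the pyridine ring lie on the same side of it. C9-C2 rises to a double bond, and C9 now bears double bonds to both C2 and its oxygen.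

This reaction's class has a card (a summary in numbers, counted over reactions of one class), which rests on 41 reactions of our own computing; each is, as drawn, an electrocyclic ring opening of a cyclobutenone to a vinylketene; they all start from a 4-methylcyclobutenone with a group at position 3; of each the card counts the path that forms the new stereogenic double bond in the (Z) form. Electronic energies throughout, at ωB97M-V/def2-TZVP//B3LYP-D3(BJ)/def2-SVP in the gas phase; barriers are measured from the minimum at the reactant end of the path. Eight of ten barriers of the card lie between 27.0 kcal/mol and 31.3 kcal/mol; the median is 27.9 kcal/mol. The card's test on itself: each member is left out in turn and given the median of the others; the mean absolute error is 1.0 kcal/mol, and 83% of the estimates lie within two kcal/mol. Estimated from the other members alone, this reaction's barrier is 27.9 kcal/mol. Computed, this reaction's barrier comes to 28.8 kcal/mol. Held against the range that eight in ten of the card's barriers fill, this barrier lies inside it. Estimate and calculation lie 0.9 kcal/mol apart, the estimate too low; on the mean the card errs by 1.0 kcal/mol, so this miss is about as large. At the saddle point, C9-C6: between 2.08 Å and 2.12 Å in eight of ten of the card's reactions, 2.09 Å by the card's estimate, 2.09 Å in the calculation.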